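Look at the two open chains before anything else. The hydrogen member is `N/[CH:1]=[CH:9]/[N:3]=[CH2:8]` and the hydroxy member is `N/[CH:1]=[C:9](\O)[N:3]=[CH2:8]`. In both, C1 carries an amino group and C8 is a methylene end. C1 is joined to C9, C9 to N3, and N3 to C8. What has to happen? The chain ends meet: C1-C8 forms, and the product `N[CH:1]1[CH2:8][N:3]=[CH:9]1` or `N[CH:1]1[CH2:8][N:3]=[C:9]1O` holds a ring of four atoms as drawn. Along the way C9-C1 drops to a single bond, C9-N3 rises to a double bond, and C8-N3 drops to a single bond.

Where does the one change sit? On C9, which bears hydrogen in one chain and a hydroxy group in the other. C9 is next to C1 and makes no new bond of its own.

What would you say with only the drawings in hand? The forecaster reasoned that the hydroxy group on C9 and the amino group on C1 would both feed the conjugated chain and stabilise the open reactant. It reasoned that the twist needed to bring the ends together would interrupt that conjugation, so that part of the stabilisation would be lost on the way up. The forecaster thought that any benefit of the hydroxy group in the ring would arrive too far along the path to help. The forecaster expected the hydrogen member to have the lower barrier.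

A word on conventions: energies are given in electronic energy at ωB97M-V/def2-TZVP//B3LYP-D3(BJ)/def2-SVP in the gas phase, unless something else is named, and a barrier is counted from the minimum at the reactant end of the path. On which chain closes over which barrier, the blind forecast that the hydrogen member would have the lower barrier does not hold: the barrier in electronic energy above the minimum at the reactant end of the path at ωB97M-V/def2-TZVP//B3LYP-D3(BJ)/def2-SVP in the gas phase for the hydroxy member, 28.0 kcal/mol, is lower than that for the hydrogen member, 32.4 kcal/mol. Going from one member to the other, the barrier in electronic energy above the minimum at the reactant end of the path at ωB97M-V/def2-TZVP//B3LYP-D3(BJ)/def2-SVP in the gas phase of the hydroxy member lies 4.4 kcal/mol below that of the hydrogen member. For the size of that gap, the blind forecast of 2.0 kcal/mol for the gap by which the hydrogen member would lie below the other, both barriers taken in electronic energy above the minimum at the reactant end of the path at ωB97M-V/def2-TZVP//B3LYP-D3(BJ)/def2-SVP in the gas phase, came out 6.4 kcal/mol too large.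

Now turn to the two transition states, where the reacting atoms form a ring of four atoms. Keep in mind that bond orders are Wiberg bond orders in the IAO basis, at B3LYP-D3(BJ)/def2-SVP. How far has the new bond come? In the calculation, the share of its change in bond order that C1-C8 has made at the transition state of the hydrogen member, 53%, and that at the transition state of the hydroxy member, 48%, are about the same. As to the place on the path, the transition state is central in both members. Where do the two steps end? The computed end points differ: the reaction energy in electronic energy between the minima at the two ends of the path at ωB97M-V/def2-TZVP//B3LYP-D3(BJ)/def2-SVP in the gas phase for the hydroxy member, -3.6 kcal/mol, is lower than that for the hydrogen member, 5.9 kcal/mol. The optimised saddle points give you one thing to set side by side: C1-C8 at the transition state of the hydroxy member, 2.17 Å, is longer than that bond at the transition state of the hydrogen member, 2.10 Å. Does the C1-C8 distance at the transition state go along with the barrier in this pair? In this pair the lower barrier in electronic energy above the minimum at the reactant end of the path at ωB97M-V/def2-TZVP//B3LYP-D3(BJ)/def2-SVP in the gas phase goes with the longer C1-C8 distance at the transition state.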